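The bonds to be made in `[CH:8]#[N+:1][CH2-:6].CC[C:5]#[C:2]C(=O)OC>>CC[C:5]1=[C:2](C(=O)OC)[CH2:6][N:1]=[CH:8]1` are C8-C5 and C6-C2. No bond breaks outright: two new bonds form, and C5-C2 drops to a double bond.

Which atoms of the first partner carry the new bonds? In `[CH:8]#[N+:1][CH2-:6]` a chain of three heavy atoms runs from C8 through N1 to C6. C8 bears one hydrogen and is triply bonded to N1. N1 is singly bonded to C6, a methylene end with two hydrogens. N1 carries the formal positive charge and C6 the formal negative charge. The two ends of the chain, C8 and C6, each take one new bond, and N1 between them takes none.

Which atoms of the second partner receive them? In `CC[C:5]#[C:2]C(=O)OC` a triple bond joins C5 and C2. C5 bears the ethyl group and C2 bears the methyl ester group. Each of these two carbons takes one new bond, and neither group is part of the list of bonds that change.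

Which end meets which? C8 bonds to C5, the carbon with the ethyl group. C6 bonds to C2, the carbon with the ester group.

What stands at the end of the step? The product is `CC[C:5]1=[C:2](C(=O)OC)[CH2:6][N:1]=[CH:8]1`, with a ring of five atoms. Going round it, one passes C5, C2, C6, N1 and C8, and then returns to C5. C5 and C2 are joined by a double bond and still carry the ethyl and ester groups. C6 is now a ring methylene, bonded to C2 and to N1. N1 is double-bonded to C8, which keeps its one hydrogen. The drawn product carries no formal charges.

No structure was relaxed in a solvent: each number there rests on single points at the gas-phase geometries and is set against the gas phase; energies are electronic, at B3LYP-D3(BJ)/def2-SVP, the barrier counted from the complex of the two partners; 0.5 kcal/mol or less counts as about the same.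

The calculation finds a barrier of 10.4 kcal/mol in the gas phase.

With the conductor-like model, acetonitrile lowers the barrier by 2.2 kcal/mol; toluene lowers it by 1.1 kcal/mol.

With SMD, acetonitrile lowers the barrier by 2.0 kcal/mol; toluene lowers it by 1.0 kcal/mol.

For each solvent the two continuum models, the conductor-like one and SMD, give barriers within 0.5 kcal/mol of each other.

By charge is meant the IAO charge.

As drawn, the labelled atoms are C8, N1 and C6 of the chain and C5 and C2 of the triple bond; at them C8-C5 and C6-C2 form and C5-C2 drops to a double bond.

Signs aside, the labelled atoms bear 0.22 e less charge at the transition state than at the reactant end of the path.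

Of every 100 of the 7,221 steps computed alike whose labelled atoms bear over 0.10 e less charge, signs aside, at the transition state, acetonitrile in the conductor-like model lowers the barrier in 31, leaves it about the same in 37 and raises it in 32: this step is one of the 31 with the lower barrier; in SMD acetonitrile lowers this step's barrier.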